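`O=[C:11]1[C@H:6]2[CH:8]=[CH:2][C@@:4](C(F)(F)F)([O:7]1)[C:9](CO)=[CH:1]2`

I start with the reactant as drawn. C4 carries a trifluoromethyl group and O7. The neighbouring carbon, C9, carries a hydroxymethyl group. C6 carries one hydrogen and C11, the carbonyl carbon. C11 is joined to O7, so a lactone bridge links C4 and C6. I write the step down: `O=[C:11]1[C@H:6]2[CH:8]=[CH:2][C@@:4](C(F)(F)F)([O:7]1)[C:9](CO)=[CH:1]2>>O=[C:11]=[O:7].OC[c:9]1[c:4](C(F)(F)F)[cH:2][cH:8][cH:6][cH:1]1`. Two bonds break, C6-C11 and C4-O7. C11 leaves with O7 as carbon dioxide. The other product has a six-membered benzene ring with two neighbouring substituents.

The step drawn here, read from left to right, is a retro-Diels-Alder loss of carbon dioxide from the bicyclic adduct of a 2-pyrone and an alkyne.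

What should the climb cost? From these structures one would expect a price to be paid up front. The forecaster reasoned that C4-O7 and C6-C11 should stretch at once. It reasoned that this stretching should be the main cost of the barrier. The forecaster expected the new benzene ring and carbon dioxide to pay that cost back. It judged that neither the trifluoromethyl group nor the hydroxymethyl group should change the picture much. For the whole step the forecaster expected a strong release of energy. It reasoned that the benzene ring and carbon dioxide should outweigh the lost ester linkage and the two sigma bonds.

Now I need a convention. Unless something else is named, an energy here is an electronic energy at ωB97M-V/def2-TZVP on geometries from B3LYP-D3(BJ)/def2-SVP in the gas phase, and a barrier is counted from the reactant at its lowest located minimum. The calculation places the climb at a barrier of 21.5 kcal/mol in electronic energy above the reactant at its lowest located minimum at ωB97M-V/def2-TZVP//B3LYP-D3(BJ)/def2-SVP in the gas phase. The blind forecast of 27.0 kcal/mol for the barrier in electronic energy above the reactant at its lowest located minimum at ωB97M-V/def2-TZVP//B3LYP-D3(BJ)/def2-SVP in the gas phase was 5.5 kcal/mol too high.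

Where does the count start? A second starting point is open to me. Here the calculation holds a barrier of 21.3 kcal/mol in electronic energy above the minimum at the reactant end of the path at ωB97M-V/def2-TZVP//B3LYP-D3(BJ)/def2-SVP in the gas phase.

Next question: how far does the method move this number? Keeping the structures of the saddle point and of the minima on both sides as B3LYP-D3(BJ)/def2-SVP gave them, the barrier in electronic energy above the reactant at its lowest located minimum in the gas phase is 15.8 kcal/mol at B3LYP-D3(BJ)/def2-SVP, 22.4 kcal/mol at M06-2X/6-31G(d), 18.5 kcal/mol at PBE0-D3(BJ)/def2-TZVP, 19.7 kcal/mol at ωB97X-D/6-311+G(d,p) and 21.5 kcal/mol at ωB97M-V/def2-TZVP. I take the shifts one at a time. First, set against B3LYP-D3(BJ)/def2-SVP, M06-2X/6-31G(d)//B3LYP-D3(BJ)/def2-SVP raises the barrier, counted from the reactant at its lowest located minimum, by 6.6 kcal/mol, both in electronic energy in the gas phase. Second, set against B3LYP-D3(BJ)/def2-SVP, PBE0-D3(BJ)/def2-TZVP//B3LYP-D3(BJ)/def2-SVP raises the barrier, counted from the reactant at its lowest located minimum, by 2.7 kcal/mol, both in electronic energy in the gas phase. Third, set against B3LYP-D3(BJ)/def2-SVP, ωB97X-D/6-311+G(d,p)//B3LYP-D3(BJ)/def2-SVP raises the barrier, counted from the reactant at its lowest located minimum, by 3.9 kcal/mol, both in electronic energy in the gas phase.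

What about a surrounding medium? I try one solvent with both continuum models. Going from the gas phase to a conductor-like polarizable continuum model of toluene at B3LYP-D3(BJ)/def2-SVP, in electronic energy, moves the barrier, counted from the reactant at its lowest located minimum, by 0.4 kcal/mol, which counts as about the same, and going from the gas phase to the SMD (solvation model based on density) continuum model of toluene at B3LYP-D3(BJ)/def2-SVP, in electronic energy, moves the barrier, counted from the reactant at its lowest located minimum, by 0.3 kcal/mol, which counts as about the same. I repeat this with the other solvent. Going from the gas phase to a conductor-like polarizable continuum model of acetonitrile at B3LYP-D3(BJ)/def2-SVP, in electronic energy, moves the barrier, counted from the reactant at its lowest located minimum, by 0.9 kcal/mol, which counts as about the same, and going from the gas phase to the SMD (solvation model based on density) continuum model of acetonitrile at B3LYP-D3(BJ)/def2-SVP, in electronic energy, moves the barrier, counted from the reactant at its lowest located minimum, by 0.8 kcal/mol, which counts as about the same.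

Now I go to where the step leads. I land on a reaction energy in electronic energy between the minima at the two ends of the path at ωB97M-V/def2-TZVP//B3LYP-D3(BJ)/def2-SVP in the gas phase that comes to -48.4 kcal/mol. I also note a reaction energy in electronic energy between the minima at the two ends of the path at B3LYP-D3(BJ)/def2-SVP in the gas phase that comes to -55.1 kcal/mol. I then take a reaction energy in electronic energy between the separate, relaxed molecules of the two sides at ωB97M-V/def2-TZVP//B3LYP-D3(BJ)/def2-SVP in the gas phase that comes to -44.8 kcal/mol. The blind forecast of -31.0 kcal/mol for the reaction energy in electronic energy between the separate, relaxed molecules of the two sides at ωB97M-V/def2-TZVP//B3LYP-D3(BJ)/def2-SVP in the gas phase was 13.8 kcal/mol too high.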